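What has to be known first? Where the bonds change. They change in a ring of six atoms, and the reaction as drawn for the acetoxymethyl member holds all of them: `Br[c:1]1o[cH:7][cH:6][cH:2]1.CC(=O)OC[CH:9]=[O:4]>>CC(=O)OC[C@@H:9]1[C@:1]2(Br)O[C@@H:7]([CH:6]=[CH:2]2)[O:4]1`. Four of the six, C1, C2, C6 and C7, belong to `Br[c:1]1o[cH:7][cH:6][cH:2]1`, where C1 carries the bromine and C7 is the other carbon next to the ring oxygen. The remaining two, C9 and O4, are the carbonyl carbon and the carbonyl oxygen of `CC(=O)OC[CH:9]=[O:4]`. Two bonds form: C1-C9 and C7-O4. C9-O4 drops to a single bond. C1-C2 and C6-C7 each drop to a single bond, and C2-C6 rises to a double bond. In the product, `CC(=O)OC[C@H:9]1[O:4][C@@H:7]2[CH:6]=[CH:2][C@@:1]1(Br)O2`, C1 and C7 are joined by three bridges: the old ring oxygen, the pair C2 and C6, and the pair C9 and O4. All four members share these reacting atoms and these bonds, and the bromine compound is the same in each.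

What differs, then, and how close does it sit to the reacting atoms? One group differs, and it stands directly on C9, a reacting atom. In the acetoxymethyl member the carbon attached to C9 bears one oxygen, the ester oxygen. In `O=CC1OCCO1`, the 1,3-dioxolan-2-yl member, that carbon bears two oxygen atoms, tied back into a ring of their own. In `O=CC(F)F`, the difluoromethyl member, it bears two fluorine atoms. In `COC(C=O)OC`, the dimethoxymethyl member, it again bears two oxygen atoms, each with its own methyl group. As drawn, the members therefore fall into three kinds: one oxygen on that carbon, two oxygens on it, two fluorines on it. Does this one change move the barrier? If it does, what moves along with it? A drawing gives no heights, and a sceptic takes none on trust.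

One convention has to stand before any number: what follows is electronic energy at ωB97M-V/def2-TZVP on geometries from B3LYP-D3(BJ)/def2-SVP in the gas phase, with each barrier counted from the separated molecules, wherever nothing else is named. The members are compared by their exo transition states, and the endo ones are left out. How high is the climb for the member with one oxygen on the neighbouring carbon, set beside a member with two? The barrier in electronic energy above the separated molecules at ωB97M-V/def2-TZVP//B3LYP-D3(BJ)/def2-SVP in the gas phase for the acetoxymethyl member, 24.9 kcal/mol, is higher than that for the 1,3-dioxolan-2-yl member, 20.9 kcal/mol. And for the remaining pair? The barrier in electronic energy above the separated molecules at ωB97M-V/def2-TZVP//B3LYP-D3(BJ)/def2-SVP in the gas phase for the difluoromethyl member, 20.6 kcal/mol, is lower than that for the dimethoxymethyl member, 21.9 kcal/mol. How wide is the whole spread? The calculation gives a range of 4.3 kcal/mol between the lowest and the highest value of the barrier in electronic energy above the separated molecules at ωB97M-V/def2-TZVP//B3LYP-D3(BJ)/def2-SVP in the gas phase in the series.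

A barrier alone leaves open what else differs between the members, and each candidate has to be taken separately. The energy of the whole reaction comes up for inspection now. The computed structures yield a reaction energy for the acetoxymethyl member of -1.4 kcal/mol in electronic energy between the separate, relaxed molecules of the two sides at ωB97M-V/def2-TZVP//B3LYP-D3(BJ)/def2-SVP in the gas phase. Next comes a reaction energy for the 1,3-dioxolan-2-yl member of -3.9 kcal/mol in electronic energy between the separate, relaxed molecules of the two sides at ωB97M-V/def2-TZVP//B3LYP-D3(BJ)/def2-SVP in the gas phase. Beside it stands a reaction energy for the difluoromethyl member of -4.8 kcal/mol in electronic energy between the separate, relaxed molecules of the two sides at ωB97M-V/def2-TZVP//B3LYP-D3(BJ)/def2-SVP in the gas phase. The set closes with a reaction energy for the dimethoxymethyl member of -3.7 kcal/mol in electronic energy between the separate, relaxed molecules of the two sides at ωB97M-V/def2-TZVP//B3LYP-D3(BJ)/def2-SVP in the gas phase. Does the reaction energy go along with the barrier here?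

Among the four members, in every pair that differs in both, the lower barrier in electronic energy above the separated molecules at ωB97M-V/def2-TZVP//B3LYP-D3(BJ)/def2-SVP in the gas phase goes with the lower reaction energy between the separate, relaxed molecules of the two sides.

The transition state itself comes next. One definition is needed there: by bond order is meant the Wiberg bond order in the IAO basis, by charge the IAO charge, at B3LYP-D3(BJ)/def2-SVP. Where on the path does the saddle point stand? The transition state is central in all four members. How far have the new bonds come? In the optimised structures, the two forming bonds have made 50% of their change in bond order on average at the transition state of the acetoxymethyl member, and the two forming bonds have made 49% of their change in bond order on average at the transition state of the 1,3-dioxolan-2-yl member. For the remaining two, the two forming bonds have made 49% of their change in bond order on average at the transition state of the difluoromethyl member, and the two forming bonds have made 50% of their change in bond order on average at the transition state of the dimethoxymethyl member.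

An average can hide an uneven pair, and that has to be checked as well. How evenly do C1-C9 and C7-O4 change within one member? The structures show a synchronicity of 0.84 at the transition state of the acetoxymethyl member and a synchronicity of 0.78 at the transition state of the 1,3-dioxolan-2-yl member. Beside these stand a synchronicity of 0.83 at the transition state of the difluoromethyl member and a synchronicity of 0.83 at the transition state of the dimethoxymethyl member. For the 1,3-dioxolan-2-yl member, which of the two new bonds has come further? At the transition state of the 1,3-dioxolan-2-yl member, C1-C9 is further along than C7-O4.

One last quantity remains to be examined, the charge. C9 carries the group that varies, and its charge is the next thing to ask about. The calculation places a charge of 0.13 e on C9 at the transition state of the acetoxymethyl member and a charge of 0.10 e on C9 at the transition state of the 1,3-dioxolan-2-yl member. The other two members show a charge of 0.10 e on C9 at the transition state of the difluoromethyl member and a charge of 0.11 e on C9 at the transition state of the dimethoxymethyl member. What of O4, the atom joined to C9? In rising order of the charge on O4 at the transition state: the 1,3-dioxolan-2-yl member, -0.50 e; the acetoxymethyl member, -0.47 e, and the dimethoxymethyl member, -0.47 e, and the difluoromethyl member, -0.46 e, about the same.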